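A: Start from the drawing, `CO[CH2:9][CH2:6]C=O`. C9 bears the methoxy oxygen and the hydrogen H9. Its neighbour C6 bears the formyl group and the hydrogen H6.

B: And the products?

A: `CO/[CH:9]=[CH:6]\C=O` and `[H][H]`. C9-H9 breaks, C6-H6 breaks, H9-H6 forms, and C9-C6 rises to a double bond. The reacting atoms form a ring of four atoms at the transition state.

B: What would one expect from the two substituents?

A: The forecaster reasoned that the two hydrogens would have to leave in unlike roles, one as a hydride and the other as a proton. It reasoned that the methoxy oxygen could support positive charge on C9, so that H9 should go with hydride character. The forecaster argued that the formyl group could support negative charge on C6, so that H6 should go with proton character. The forecaster thought that this help would bring the barrier beneath that of an unsubstituted carbon pair. For the geometry it expected an unsymmetrical saddle point, with C6-H6 stretched further than C9-H9 and further along in bond order.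

B: Then the geometry. How long are the three bonds at the saddle point?

A: The optimised structure has H9-H6 at 1.09 Å and C9-H9 at 1.57 Å and C6-H6 at 1.51 Å at the transition state. Both carbon-hydrogen bonds set out alike, with C9-H9 at 1.11 Å at the reactant end of the path and C6-H6 at 1.11 Å.

B: What of the stretched bonds against the forecast?

A: For the bond at the methoxy carbon, the blind forecast of 1.38 Å for C9-H9 at the transition state is 0.19 Å shorter than the calculated value. The forecast of 1.55 Å for C6-H6 is 0.04 Å longer than the calculated value and counts as a hit. The guess that C6-H6 would be stretched further than C9-H9 did not hold.

B: Lengths are one measure. How far has each bond come in bond order?

A: A convention is needed here: by bond order is meant the Wiberg bond order in the IAO basis, by charge the IAO charge. By that count C9-H9 stands at 64% of its change in bond order at the transition state, and C6-H6 stands at 75% of its change in bond order. The new bond is another matter: H9-H6 stands at 23% of its change in bond order.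

B: How does the forming bond stand beside the breaking ones?

A: In the calculation C6-H6 is further along than H9-H6 at the transition state, and likewise C9-H9 is further along than H9-H6 at the transition state.

B: And between the two breaking bonds themselves?

A: The blind forecast that C6-H6 would be further along than C9-H9 at the transition state meets numbers that point both ways: the bond orders lean for it and put C6-H6 ahead, while the lengths put C9-H9 ahead, so neither bond leads by enough on every measure for a firm call.

B: Do the hydrogens part in charge?

A: The computed charges go from 0.10 e on H9 at the reactant end of the path to -0.12 e on H9 at the transition state. The other hydrogen goes from 0.15 e on H6 at the reactant end of the path to 0.27 e on H6 at the transition state.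

B: Now the energy. How high is the saddle point?

A: The convention before the figure: the level is B3LYP-D3(BJ)/def2-SVP in the gas phase and the energies are given in electronic energy, unless something else is named; a barrier is counted from the minimum at the reactant end of the path. The calculation finds a 96.8 kcal/mol barrier in electronic energy above the minimum at the reactant end of the path at B3LYP-D3(BJ)/def2-SVP in the gas phase.

B: Where does the step end?

A: With a reaction energy in electronic energy between the minima at the two ends of the path at B3LYP-D3(BJ)/def2-SVP in the gas phase that comes to 27.6 kcal/mol.

B: And the height that was foreseen?

A: On that point, the blind forecast of 98.0 kcal/mol for the barrier in electronic energy above the minimum at the reactant end of the path at B3LYP-D3(BJ)/def2-SVP in the gas phase lies 1.2 kcal/mol over the calculated value and counts as a hit.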